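Question: for the hydrogen shift `CC(C)O[CH2:2]/[CH:4]=[CH:7]\[CH:3]=[CH2:5]>>CC(C)O/[CH:2]=[CH:4]/[CH:7]=[CH:3]\[CH3:5]`, what does "the barrier" mean, and how does its value depend on the kind of energy quoted and on the starting point of the count?

Answer. The reactant `[CH2:5]=[CH:3]/[CH:7]=[CH:4]\[CH2:2]OC(C)C` carries an isopropoxy group on C2, a saturated carbon that holds H2. Next to C2 comes the double bond C4-C7, which has its two chain substituents on the same side, and then the terminal double bond C3-C5, with C5 as an unsubstituted methylene end. In the product `[CH3:5]/[CH:3]=[CH:7]\[CH:4]=[CH:2]\OC(C)C` the former H2 sits on C5, which has become a methyl group. H2-C2 breaks and H2-C5 forms. C2-C4 rises to a double bond, and C7-C3 rises to a double bond. C4-C7 drops to a single bond, and C3-C5 drops to a single bond. The oxygen now stands directly on a double bond. There is one molecule and one saddle point. How high is that saddle point, and by which measure?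

A convention comes first: unless something else is named, an energy here is an electronic energy at ωB97M-V/def2-TZVP on geometries from B3LYP-D3(BJ)/def2-SVP in the gas phase, and a barrier is counted from the reactant at its lowest located minimum. Under that convention the hydrogen transfer has a barrier of 33.9 kcal/mol in electronic energy above the reactant at its lowest located minimum at ωB97M-V/def2-TZVP//B3LYP-D3(BJ)/def2-SVP in the gas phase.

From where is this counted? The path that leads back from the saddle point ends in a minimum of its own, and from that starting point the computed value is a barrier of 31.8 kcal/mol in electronic energy above the minimum at the reactant end of the path at ωB97M-V/def2-TZVP//B3LYP-D3(BJ)/def2-SVP in the gas phase.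

What does each further term do to the number? As the first correction, going from electronic energy to electronic energy with zero-point energy at B3LYP-D3(BJ)/def2-SVP in the gas phase lowers the barrier, counted from the reactant at its lowest located minimum, by 3.1 kcal/mol. The step then shows a barrier of 30.8 kcal/mol in electronic energy with zero-point energy above the reactant at its lowest located minimum at ωB97M-V/def2-TZVP//B3LYP-D3(BJ)/def2-SVP in the gas phase. With the thermal terms the calculation finds a barrier of 30.2 kcal/mol in enthalpy above the reactant at its lowest located minimum at ωB97M-V/def2-TZVP//B3LYP-D3(BJ)/def2-SVP in the gas phase. The harmonic treatment yields a barrier of 32.3 kcal/mol in free energy (harmonic, 1 atm) above the reactant at its lowest located minimum at ωB97M-V/def2-TZVP//B3LYP-D3(BJ)/def2-SVP in the gas phase.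

The standard state of a free energy for dissolved species is a fixed reference concentration of each species, in place of the fixed reference pressure used for a gas. At that other standard state the same saddle point has a barrier of 32.3 kcal/mol in free energy (harmonic, 1 M) above the reactant at its lowest located minimum at ωB97M-V/def2-TZVP//B3LYP-D3(BJ)/def2-SVP in the gas phase.

What does the treatment of the low modes do? Here going from electronic energy to free energy (low modes after Grimme, 1 atm) at B3LYP-D3(BJ)/def2-SVP in the gas phase lowers the barrier, counted from the reactant at its lowest located minimum, by 2.1 kcal/mol. The resulting figure is a barrier of 31.8 kcal/mol in free energy (low modes after Grimme, 1 atm) above the reactant at its lowest located minimum at ωB97M-V/def2-TZVP//B3LYP-D3(BJ)/def2-SVP in the gas phase.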